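`C[CH:6]=[CH2:9].CC[N:3]=[CH2:8]`

Question: what does replacing the ethyl group on N3 of the imine by an amino(dihydroxy)methyl group do to the barrier of the double hydrogen transfer from propene?

Read the structures as drawn. In the ethyl member the reaction is `C[CH:6]=[CH2:9].CC[N:3]=[CH2:8]>>C[C:6]#[CH:9].CC[NH:3][CH3:8]`, and in the other member it is `C[CH:6]=[CH2:9].NC(O)(O)[N:3]=[CH2:8]>>C[C:6]#[CH:9].NC(O)(O)[NH:3][CH3:8]`. Propene, `[CH2:9]=[CH:6]C`, carries a methyl group on C6 in both cases. N3 is doubly bonded to the methylene carbon C8, and the varied group stands on N3 itself, an atom that gains a bond. C6-H6 and C9-H9 break, N3-H6 and C8-H9 form, and the reacting atoms make a ring of six atoms at the transition state.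

The forecaster reasoned that the hydrogen going to C8 would be hydride-like and the one going to N3 proton-like. It expected the transfer to carbon to be the more demanding of the two movements. The forecaster thought that a carbon bearing three heteroatoms would pull electron density away from N3 and make C8 a better acceptor. It reasoned that the same pull would weaken N3 as a base, but that the carbon side should outweigh this. The forecaster also thought that the hydroxyl groups might stabilise the starting complex and so take back part of the gain.

For all energies that follow, the level is ωB97M-V/def2-TZVP//B3LYP-D3(BJ)/def2-SVP in the gas phase and the energies are given in electronic energy, unless something else is named; a barrier is counted from the complex of the two partners. On the order of the two barriers, the blind forecast that the amino(dihydroxy)methyl member would have the lower barrier holds: the barrier in electronic energy above the complex of the two partners at ωB97M-V/def2-TZVP//B3LYP-D3(BJ)/def2-SVP in the gas phase for the amino(dihydroxy)methyl member, 60.7 kcal/mol, is lower than that for the ethyl member, 62.2 kcal/mol. The blind forecast of 2.0 kcal/mol for the gap by which the amino(dihydroxy)methyl member would lie below the other, both barriers taken in electronic energy above the complex of the two partners at ωB97M-V/def2-TZVP//B3LYP-D3(BJ)/def2-SVP in the gas phase, came out 0.5 kcal/mol too large, which counts as a hit. Stated directly from the calculation, the barrier in electronic energy above the complex of the two partners at ωB97M-V/def2-TZVP//B3LYP-D3(BJ)/def2-SVP in the gas phase of the ethyl member lies 1.5 kcal/mol above that of the amino(dihydroxy)methyl member.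

Now the transition states, for which by bond order is meant the Wiberg bond order in the IAO basis, at B3LYP-D3(BJ)/def2-SVP. The changed group stands on N3. The bond to ask about next is N3-H6. N3-H6 is further along than C8-H9 at the transition state of the ethyl member, and at the transition state of the ethyl member, C6-H6 and N3-H6 are about equally far along. In the other member, at the transition state of the amino(dihydroxy)methyl member, C8-H9 is less advanced than N3-H6, and C6-H6 and N3-H6 are about equally far along at the transition state of the amino(dihydroxy)methyl member. The partner of N3-H6 on the propene side is C6-H6: C6-H6 at the transition state of the amino(dihydroxy)methyl member, 1.48 Å, is shorter than that bond at the transition state of the ethyl member, 1.52 Å. For the remaining quantities, the two members are about the same in the C8-H9 distance, the N3-H6 distance, the C9-H9 distance, the mean share of their change in bond order that the four forming and breaking bonds have made and the synchronicity, all at the transition state. As to position on the path, the transition state is central in both members. Where the step ends is the remaining point: the reaction energy in electronic energy between the minima at the two ends of the path at ωB97M-V/def2-TZVP//B3LYP-D3(BJ)/def2-SVP in the gas phase for the amino(dihydroxy)methyl member, 11.6 kcal/mol, is lower than that for the ethyl member, 16.8 kcal/mol.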